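`CC(=O)[N-:2]/[N+:7](C)=[N:1]/C.C/[CH:6]=[CH:3]/CC#N>>CC(=O)[N:2]1[N:7](C)[N:1](C)[C@H:3](CC#N)[C@H:6]1C`

`CC(=O)[N-:2]/[N+:7](C)=[N:1]/C.CO/[CH:3]=[CH:6]/C>>CO[C@H:3]1[N:1](C)[N:7](C)[N:2](C(C)=O)[C@@H:6]1C`

The pair shown is made of two reactions of a single class: from left to right as drawn, a 1,3-dipolar cycloaddition of an azimine to an alkene each time.

Both the cyanomethyl member and the methoxy member start from the same azimine on the left-hand side: a chain of three nitrogens with an acetyl group on the negatively charged N2, a methyl group on the positively charged middle atom N7, and a methyl group on N1, which is double-bonded to N7. Beside it stands an alkene with a double bond between C3 and C6 and a methyl group on C6. The right-hand side of each reaction is a single molecule, a five-membered ring made up of N2, N7, N1, C3 and C6. Two bonds form, N1-C3 and N2-C6, and these close the ring. N1-N7 drops to a single bond, C3-C6 drops to a single bond, and the charges on N2 and N7 are gone. The one group that is changed stands on C3. In the cyanomethyl member, a methylene carbon is bonded to C3 and carries a cyano group, which is one atom removed from C3. In the methoxy member, the oxygen of a methoxy group is bonded to C3. On the left-hand side, this group stands on an alkene carbon; on the right-hand side, it stands on a ring carbon that also bears the new bond to N1.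

At neither level is a structure relaxed again: reactants and products stand as optimised at B3LYP-D3(BJ)/def2-SVP; neither the kind of energy nor the medium changes: each number is an electronic reaction energy in the gas phase; for both members the reaction energy is taken between the separate, relaxed molecules of the two sides, right-hand side less left-hand side; lower means more negative or less positive, and a lower member is named only where the two differ by more than 1.0 kcal/mol.

At M06-2X/def2-TZVP the reaction energy of the cyanomethyl member is -47.5 kcal/mol and that of the methoxy member -44.5 kcal/mol; the cyanomethyl member's reaction energy is the lower of the two, by 3.0 kcal/mol.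

The cyanomethyl member has a reaction energy of -49.7 kcal/mol at ωB97M-V/def2-TZVP, the methoxy member one of -47.0 kcal/mol: a difference of 2.7 kcal/mol, and the cyanomethyl member lies lower.

Run the methoxy member's reaction forwards and the cyanomethyl member's backwards, on paper: the energy of that exchange is the methoxy member's reaction energy less the cyanomethyl member's.

On going from M06-2X/def2-TZVP to ωB97M-V/def2-TZVP the reaction energy of the cyanomethyl member shifts by -2.2 kcal/mol, the one of the methoxy member by -2.5 kcal/mol; the difference was +3.0 kcal/mol and becomes +2.7 kcal/mol: a change of 0.3 kcal/mol.

For this class the count runs over 289 pairs, which draw on 214 reactions: the median shift of a reaction energy is 2.0 kcal/mol in size, the median change of a difference 0.4 kcal/mol; eight in ten differences change by 0.7 kcal/mol or less; 215 pairs can be ranked at M06-2X/def2-TZVP, and at ωB97M-V/def2-TZVP the ranking is unchanged in 208, reversed in none and lost, as too close, in 7; that count includes this pair.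

If the pair is a new one of this class, the difference at M06-2X/def2-TZVP serves as the estimate at ωB97M-V/def2-TZVP, to within 0.7 kcal/mol eight times out of ten; the lower member stays the lower in 208 of 215 pairs that can be ranked; for a single reaction energy the median shift is 2.0 kcal/mol, two times the difference's 0.4 kcal/mol or more; the 0.7 kcal/mol reflects how the differences scatter, not how accurate either level is.

This pair: a change of 0.3 kcal/mol in the difference, within the 0.7 kcal/mol that covers eight pairs in ten; the ranking is the same both times: the cyanomethyl member lies lower at M06-2X/def2-TZVP and at ωB97M-V/def2-TZVP.

How often such an estimate holds was counted on some computed cases of the class; for further cases it may hold less often.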